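In `O=CC1CC[C:5](=[O+:6][O-:3])CC1>>O=CC1CC[C:5]2(CC1)[O:6][O:3]2` the one bond to be made is C5-O3, and the drawing shows none to be broken. C5-O6 drops to a single bond. O6 carries a formal plus charge and O3 a formal minus charge in the reactant, and the product carries neither. The product as drawn holds a three-membered ring of two oxygens and one carbon, and that carbon is also a member of the six-membered carbon ring. The aldehyde group is drawn alike on both sides, so a synthetic chemist can keep an eye on one ring carbon and its two oxygens. As drawn, from left to right, this step is a closure of a carbonyl oxide to a dioxirane.

The saddle point for this closure and the minima on both sides were optimised at B3LYP-D3(BJ)/def2-SVP, and every other level in this account is a single point on those geometries. Anyone planning around a barrier needs to know which level it belongs to, so three things stay open. How high is the barrier? How far does the figure differ from level to level? What is the energy balance of the closure at each level? Energies are given in electronic energy at B3LYP-D3(BJ)/def2-SVP in the gas phase and a barrier is counted from the reactant at its lowest located minimum, unless something else is named.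

The calculation finds a 22.5 kcal/mol barrier at B3LYP-D3(BJ)/def2-SVP in the gas phase, in electronic energy, above the reactant at its lowest located minimum for closing the ring. With the basis set swapped, the next single point carries a 21.1 kcal/mol barrier at B3LYP-D3(BJ)/def2-TZVP//B3LYP-D3(BJ)/def2-SVP in the gas phase, in electronic energy, above the reactant at its lowest located minimum. Turning to the second functional in the list, its first basis set gives a 24.1 kcal/mol barrier at PBE0-D3(BJ)/def2-SVP//B3LYP-D3(BJ)/def2-SVP in the gas phase, in electronic energy, above the reactant at its lowest located minimum. Its second basis set brings a 22.3 kcal/mol barrier at PBE0-D3(BJ)/def2-TZVP//B3LYP-D3(BJ)/def2-SVP in the gas phase, in electronic energy, above the reactant at its lowest located minimum.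

Now the balance between the two ends of the step. The geometry's own level shows a reaction energy of -21.4 kcal/mol at B3LYP-D3(BJ)/def2-SVP in the gas phase, in electronic energy, between the reactant and the product, each at its lowest located minimum. The next single point has a reaction energy of -19.3 kcal/mol at B3LYP-D3(BJ)/def2-TZVP//B3LYP-D3(BJ)/def2-SVP in the gas phase, in electronic energy, between the reactant and the product, each at its lowest located minimum. The second functional comes with a reaction energy of -24.5 kcal/mol at PBE0-D3(BJ)/def2-SVP//B3LYP-D3(BJ)/def2-SVP in the gas phase, in electronic energy, between the reactant and the product, each at its lowest located minimum. Its second basis set brings a reaction energy of -23.2 kcal/mol at PBE0-D3(BJ)/def2-TZVP//B3LYP-D3(BJ)/def2-SVP in the gas phase, in electronic energy, between the reactant and the product, each at its lowest located minimum.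

That leaves the barrier at each level set against the geometry's own level, taken in the order used above. To begin with, going from B3LYP-D3(BJ)/def2-SVP to B3LYP-D3(BJ)/def2-TZVP//B3LYP-D3(BJ)/def2-SVP, in electronic energy in the gas phase, lowers the barrier, counted from the reactant at its lowest located minimum, by 1.4 kcal/mol. Next in the row, going from B3LYP-D3(BJ)/def2-SVP to PBE0-D3(BJ)/def2-SVP//B3LYP-D3(BJ)/def2-SVP, in electronic energy in the gas phase, raises the barrier, counted from the reactant at its lowest located minimum, by 1.6 kcal/mol. And at the end of the row, going from B3LYP-D3(BJ)/def2-SVP to PBE0-D3(BJ)/def2-TZVP//B3LYP-D3(BJ)/def2-SVP, in electronic energy in the gas phase, moves the barrier, counted from the reactant at its lowest located minimum, by 0.2 kcal/mol: the two values count as about the same.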